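This case begins with the drawn reaction: `Nc1nc(=O)n([C@@H]2O[C@H](CO)[C@@H](O)[C@H](O)[C@H]2O)cc1[C:2]#[CH:8].COc1ccc([N:9]=[N+:7]=[N-:6])cc1>>COc1ccc(-[n:9]2[c:2](-c3cn([C@@H]4O[C@H](CO)[C@@H](O)[C@H](O)[C@H]4O)c(=O)nc3N)[cH:8][n:6][n:7]2)cc1`. The substrate carries a terminal alkyne on a ring of six atoms, and that ring also bears an amino group and a sugar ring. In the alkyne, C8 bears a hydrogen and C2 bears the ring. The anisyl azide has its chain of three nitrogens on a benzene ring, opposite a methoxy group. N9 is bonded to the benzene ring, N7 is the middle nitrogen, and N6 is the terminal one. C8-N6 forms and C2-N9 forms. The new ring of the product has five atoms, three of them nitrogen. In the product, the anisyl ring stands on N9 and the substrate's ring stands on C2, with those two atoms bonded to each other. The reaction is a cycloaddition of an azide to a terminal alkyne that gives the 1,5-triazole.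

The forecaster had the drawings, the bonds that change, the method and the questions, but no number. For the barrier, the forecaster reasoned that the linear azide and the alkyne would both have to bend. The forecaster thought that the character of the product ring would be poorly developed at the saddle point. The forecaster assumed that the two reactants would gain some stabilisation from contact with each other, and that much of this contact would be lost at the transition state. The forecaster judged that the methoxy group would have only a small effect. The forecaster thought that the ring on the alkyne would offer little activation. The forecaster reasoned that this orientation would bring the two rings and the amino group close together; this arrangement should be slightly disfavoured. For the geometry, the forecaster expected C8-N6 to be the shorter forming bond at the transition state. The forecaster reasoned that the terminal azide nitrogen would approach a carbon bearing only hydrogen and would need little reorganisation. The forecaster expected C2-N9 to be the longer one because two substituted centres would resist close approach.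

Behind the energies and geometries stands OrbMol v2, a neural network potential. The potential was trained to match ωB97M-V with def2-TZVPD. A small network taught on like steps at the potential's target DFT level corrected both geometries and energies. Barriers count from the partners' complex, as gas-phase electronic energy. The calculation puts the climb at an activation barrier of 29.7 kcal/mol. The blind guess of 24.0 kcal/mol for the barrier was 5.7 kcal/mol too low. For the whole step, the computed result is a reaction energy that comes to -56.3 kcal/mol from the first minimum to the last. A single conformer and arrangement of the partners was followed, and a lower one may exist.

GFN2-xTB yielded charges and Wiberg bond orders. How far have the bonds changed at the saddle point? For the forming bonds, this structure has a C8-N6 bond order of 0.32 in the transition state and a C2-N9 bond order of 0.23. The alkyne and the azide appear there with a C8-C2 bond order of 2.49 and an N7-N6 bond order of 2.06.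

Now the distances. The computed structure shows a C8-N6 length of 2.08 Å at the saddle, set against C8-N6 measuring 1.36 Å at the path's end. The blind guess of 2.00 Å for C8-N6 at the saddle point proved 0.08 Å too short. The other forming bond shows C2-N9 of length 2.15 Å in the transition structure, set against C2-N9 measuring 1.36 Å at the product end of the path. The blind guess of 2.27 Å for C2-N9 at the transition state was 0.12 Å too long.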